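What barriers do the exo and the endo path have when `C=CC=C` adds to `N#C/C=C\C#N`, and does either path have the lower one?

Start from the groups on the reacting atoms. In the diene `[CH2:6]=[CH:9][CH:3]=[CH2:2]`, C6 and C2 are methylene ends that carry only hydrogen, and the inner carbons C9 and C3 carry one hydrogen each. In the partner `N#C/[CH:4]=[CH:5]\C#N`, C4 and C5 are joined by a double bond. Each of them bears one cyano group and one hydrogen, and the two cyano groups stand cis.

The reaction as drawn is `[CH2:6]=[CH:9][CH:3]=[CH2:2].N#C/[CH:4]=[CH:5]\C#N>>N#C[C@H:4]1[CH2:6][CH:9]=[CH:3][CH2:2][C@H:5]1C#N`. Two bonds form, C6-C4 and C2-C5, and a ring of six atoms closes. C9-C3 rises to a double bond. C6-C9, C3-C2 and C4-C5 each drop to a single bond. In the new ring the two cyano groups stand on the neighbouring carbons C4 and C5, C6 lies between C4 and C9, and C2 lies between C5 and C3.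

Both paths make and break these bonds and lead to `N#C[C@@H]1CC=CC[C@@H]1C#N`, one by the name exo, the other by the name endo.

The forecaster reasoned that the cyano groups were slender rods. It reasoned that the exo path would gain almost nothing from them. The forecaster thought that the cyano groups on the endo path could overlap through space with C9 and C3. It expected this attraction to be weak but present, and it expected each of the two groups to add to it. The forecaster expected that the endo path would have the lower barrier.

Unless something else is named, an energy here is an electronic energy at ωB97M-V/def2-TZVP on geometries from B3LYP-D3(BJ)/def2-SVP in the gas phase, and a barrier is counted from the separated molecules. Now the two barriers: the blind forecast that the endo path would have the lower barrier does not hold: the barrier in electronic energy above the separated molecules at ωB97M-V/def2-TZVP//B3LYP-D3(BJ)/def2-SVP in the gas phase on the exo path, 17.2 kcal/mol, and that on the endo path, 17.0 kcal/mol, are about the same. Set directly against each other, the barrier in electronic energy above the separated molecules at ωB97M-V/def2-TZVP//B3LYP-D3(BJ)/def2-SVP in the gas phase of the endo path and that of the exo path lie 0.2 kcal/mol apart, which counts as about the same. The endo path and the exo path lie too close to name a winner.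

The bond orders are of Wiberg's kind, in the IAO basis, at B3LYP-D3(BJ)/def2-SVP. With that measure in hand, how far have the two new bonds come at each saddle point? C6-C4 and C2-C5 are about equally far along at the exo transition state, and C6-C4 and C2-C5 are about equally far along at the endo transition state. As for the place of the saddle point on the way from the molecules to the ring, the transition state is early in both paths. Side by side, the two paths are about the same in the mean share of their change in bond order that the two forming bonds have made, the share of its change in bond order that C6-C4 has made, the share of its change in bond order that C2-C5 has made and the synchronicity, all at the transition state.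

Both paths end in the ring drawn above, and the reaction energy in electronic energy between the separate, relaxed molecules of the two sides at ωB97M-V/def2-TZVP//B3LYP-D3(BJ)/def2-SVP in the gas phase on the exo path, -49.4 kcal/mol, and that on the endo path, -49.4 kcal/mol, are about the same. One further pair of barriers remains: the barrier in electronic energy above the separated molecules at B3LYP-D3(BJ)/def2-SVP in the gas phase on the exo path, 11.7 kcal/mol, and that on the endo path, 11.6 kcal/mol, are about the same.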